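The bonds to be made and broken stand in `C[N-:3][N+:4]#[C:8]C(F)(F)F.CC(=O)O[C:5]1=[CH:7]CCC1>>CC(=O)O[C@@:5]12CCC[C@@H:7]1[C:8](C(F)(F)F)=[N:4][N:3]2C`: C8-C7 and N3-C5 are the two to make, and no bond is broken outright. As drawn, from left to right, this step is a 1,3-dipolar cycloaddition of a nitrile imine to an alkene. In the nitrile imine, a chain of three atoms runs from N3 through N4 to C8. N3 bears a methyl group and the formal negative charge; N4 bears the formal positive charge and is joined to C8 by a triple bond as drawn; C8 carries a trifluoromethyl group. The alkene is a five-membered carbon ring with a double bond between C5 and C7 and three methylene groups. C5 bears the oxygen of an acetate group and no hydrogen, and C7 bears one hydrogen. Each end of the three-atom chain meets one end of that double bond: C8 joins C7, and N3 joins C5. C8-N4 drops from a triple to a double bond, and C7-C5 drops to a single bond. At the saddle point the reacting atoms N3, N4, C8, C7 and C5 form a ring of five atoms. The product has a new five-membered ring of two nitrogens and three carbons, fused to the carbon ring through the shared C7-C5 bond, and neither formal charge remains. C5 now bears the acetate oxygen, N3, C7 and a ring methylene group; C7 bears its hydrogen, C8, C5 and a ring methylene group. N3 bears its methyl group, N4 and C5, and C8 bears its trifluoromethyl group, C7 and the double bond to N4. C5 and C7 are drawn as stereocentres. Electronic energies in the gas phase, barriers from the complex of the two partners; both levels on geometries from B3LYP-D3(BJ)/def2-SVP. A complex of the two molecules lies 10.0 kcal/mol below them at B3LYP-D3(BJ)/def2-SVP, and the saddle point 0.5 kcal/mol below them: counted from the separated molecules the barrier would be negative, so the barriers here count from the complex. One caution: in a basis of this size each partner borrows the other's basis functions once the two are close, which lowers the complex and the transition state by a few kcal/mol against the separated molecules (basis-set superposition). 9.5 kcal/mol at B3LYP-D3(BJ)/def2-SVP, 12.7 kcal/mol at ωB97M-V/def2-TZVP: this step's barrier moves by +3.2 kcal/mol between the two. That move has a median of +1.8 kcal/mol in its class (285 steps computed alike) and runs from +0.5 kcal/mol to +3.1 kcal/mol in eight of ten: this step lies over the upper end of that span. The barrier at B3LYP-D3(BJ)/def2-SVP with the class's median added came within 1.3 kcal/mol of the barrier at ωB97M-V/def2-TZVP in eight of ten or more of these steps: allow for as much on a next step of the class. For this step the sum did not come within the allowance: 11.3 kcal/mol, 1.4 kcal/mol from its barrier at ωB97M-V/def2-TZVP; with nothing added the two barriers lie 3.2 kcal/mol apart; this step is itself among the 285 steps counted.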